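The bonds to be made and broken are read from the reaction as drawn: `N#CC[N:2]=[N+:6]=[N-:8].C[C:9](C#N)=[CH2:1]>>C[C@:9]1(C#N)[N:2](CC#N)[N:6]=[N:8][CH2:1]1`. As drawn, from left to right, this step is a 1,3-dipolar cycloaddition of an azide to an alkene.

The azide, `N#CC[N:2]=[N+:6]=[N-:8]`, is a chain of three nitrogen atoms. N2 is the substituted end and bears a cyanomethyl group, a methylene carbon that carries a cyano group. N6 is the central atom, with a formal positive charge. N8 is the terminal atom, with a formal negative charge and no substituent. Double bonds are drawn for N2-N6 and for N6-N8.

The alkene, `C[C:9](C#N)=[CH2:1]`, has one carbon-carbon double bond, C9-C1. C1 is a methylene end and bears two hydrogens. C9 is the substituted end: it bears a methyl group and a cyano group, and no hydrogen.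

Two bonds form, each joining an end of the azide to an end of the alkene. N2-C9 forms between the substituted nitrogen and the substituted carbon. N8-C1 forms between the terminal nitrogen and the methylene end. No bond breaks outright. C9-C1 drops to a single bond, and N2-N6 drops to a single bond. N6-N8 is drawn as a double bond on both sides of the arrow. The cyanomethyl group, the methyl group and the cyano group on C9 are drawn unchanged.

The product, `C[C@@:9]1(C#N)[CH2:1][N:8]=[N:6][N:2]1CC#N`, has a new ring of five atoms and carries no formal charges. In it, N2 bears C9, N6 and the cyanomethyl group; C1 bears N8, C9 and its two hydrogens; and C9 bears N2, C1, the methyl group and the cyano group, with one configuration drawn at this new stereocentre.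

B3LYP-D3(BJ)/def2-SVP, gas phase, for energies, geometries and harmonic frequencies alike; in this class two molecules meet at the saddle point, and both barriers count from the separated molecules. Added here is the change in zero-point energy, the energy that a molecule's vibrations keep even at absolute zero. 12.5 kcal/mol in electronic energy, 13.6 kcal/mol with zero-point energy: a correction of +1.1 kcal/mol. In the 470 reactions counted for this class the median correction is +1.1 kcal/mol, four in five from +0.9 kcal/mol to +1.4 kcal/mol. What to try on a further reaction of the class: add 1.1 kcal/mol, allow a margin of 0.3 kcal/mol; at least four cases in five stayed inside that. 12.5 kcal/mol plus 1.1 kcal/mol makes 13.6 kcal/mol; computed: 13.6 kcal/mol; the gap, 0.0 kcal/mol, lies inside the margin.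

How often such an estimate holds was counted on some computed cases of the class; for further cases it may hold less often.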